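Note to self, starting at the reactant end of the path, where no bond has begun to change: the reaction as drawn is `FC(F)[C@H:1]1[CH:8]=[CH:9][O:7]1>>FC(F)/[CH:1]=[CH:8]/[CH:9]=[O:7]`. The step drawn here, read from left to right, is a four-electron ring opening of a 2H-oxete.

Go through the reactant atom by atom. It is a ring of four atoms, running C1, C8, C9, O7, with O7 closing back onto C1. C1 is the saturated ring carbon: it carries one hydrogen and the difluoromethyl group, and as drawn it is a stereocentre. C8 and C9 each carry one hydrogen and share the ring's carbon-carbon double bond. O7 is the ring oxygen, bonded to C9 on one side and to C1 on the other, and it carries nothing else. Both fluorine atoms stand on the carbon of the difluoromethyl group, one bond out from C1, and that carbon has a hydrogen of its own. It bears no label, and none of its bonds is on the list of bonds that change.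

Now the product. It is an open chain of the same heavy atoms: the difluoromethyl group, then C1, C8, C9, and O7 at the end as a carbonyl oxygen. So this is an unsaturated aldehyde, with C9 as the aldehyde carbon. The double bond between C1 and C8 is drawn trans, with the difluoromethyl group and C9 on opposite sides of it. C1 is no longer a stereocentre here. Reactant and product are isomers, and no hydrogen changes its place.

Bond bookkeeping, then. O7-C1 breaks, and that is what opens the ring. It is the one bond that breaks, and no new bond forms between atoms that were apart. The other three changes are changes of order in bonds already present. C8-C1 rises to a double bond. C9-C8 drops to a single bond. O7-C9 rises to a double bond. Of the substituents, the difluoromethyl group stands on C1, which is an end of the breaking bond, and it is next to C8. At both ends of the path, C8 and C9 each carry one hydrogen.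

A bond's progress is the share made of its change in Wiberg bond order from end to end of the path; the energies, electronic, in the gas phase, at B3LYP-D3(BJ)/def2-SVP, count from the minimum at the reactant end of the path. The barrier comes to 28.0 kcal/mol, the reaction energy to -26.2 kcal/mol. The saddle point in numbers: O7-C1 1.95 Å (bond order 0.55). There the breaking bond has come 43% of its way; in its class, 209 steps computed alike, the median is 48% and eight of ten lie between 45% and 57%: this step lies under the lower end of that span. Of these steps the half with a reaction energy of -27.6 kcal/mol or under has its saddle points at a median of 48%, the other half at 50%: 2 points apart, the more downhill half the less far along, but step by step the tie is weak (a correlation of +0.23 between reaction energy and progress; under +0.50): in this class the two halves do not part clearly; this step is of the less downhill half. From class to class: of the 87 classes computed alike, the third whose median reaction energies are the most downhill (-107.9 kcal/mol to -31.5 kcal/mol) has its classes' saddle points at a median of 27%, the middle third 39%, the third at the uphill end (-9.5 kcal/mol to +39.7 kcal/mol) 51%; this step's class, at -27.6 kcal/mol, is of the middle third; for related steps textbooks know this direction, the more downhill the earlier the saddle point, as the Hammond postulate. A next step of this step's class has 9 points to allow for around the class's median: eight of ten or more of its steps keep within that.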